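`[Cl:4][C:7][Cl:8].CC(C)(c1cccc([N+](=O)[O-])c1)[C:3]#[CH:6]`

Bonds to make: C7-C6 and C7-C3, absent on the left of `[Cl:4][C:7][Cl:8].CC(C)(c1cccc([N+](=O)[O-])c1)[C:3]#[CH:6]>>CC(C)(c1cccc([N+](=O)[O-])c1)[C:3]1=[CH:6][C@@:7]1([Cl:4])[Cl:8]` and present on the right; the drawing has no bond that breaks outright. The step drawn here, read from left to right, is an addition of a singlet carbene to an alkyne (a cyclopropene forms).

Left side, two molecules. `[Cl:4][C:7][Cl:8]` is dichlorocarbene: one carbon, C7, carrying two chlorine atoms, with no hydrogen and no formal charge. `[CH:6]#[C:3]C(C)(C)c1cccc([N+](=O)[O-])c1` is a terminal alkyne whose triple bond runs between C6 and C3. C6 is the end carbon and carries the hydrogen. C3 is the inner carbon, attached to a quaternary carbon that carries two methyl groups and a benzene ring. That ring has a nitro group meta to the attachment point, drawn with a positive nitrogen and a negative oxygen.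

Right side, one molecule: `CC(C)([C:3]1=[CH:6][C:7]1([Cl:4])[Cl:8])c1cccc([N+](=O)[O-])c1`, which contains a three-membered ring of carbon atoms with one double bond in it. C7 is the saturated corner of that ring, and both chlorine atoms sit on it, so it now has four bonds drawn, two of them the new ones. C6-C3 is drawn triple on the left and double on the right, between the same two carbons. C3 and C6 are the two alkene carbons of the ring, C3 with the quaternary carbon as its substituent and C6 with its hydrogen.

A reaction energy here is the product side's energy less the reactant side's, taken between the separate, relaxed molecules of the two sides; throughout this class two molecules become one; the level is B3LYP-D3(BJ)/def2-SVP in the gas phase, for geometries and harmonic frequencies too. The electronic reaction energy of this step, -74.2 kcal/mol, becomes -70.6 kcal/mol with zero-point energy: the correction amounts to +3.6 kcal/mol. Every vibration keeps some energy even at absolute zero, its zero-point energy; one molecule made from two has more vibrations than the two had together. Across all classes, over 22,029 computed steps in which two molecules become one (none larger than 28 non-hydrogen atoms), the correction has a median of +4.5 kcal/mol, and four in five lie between +3.4 kcal/mol and +5.6 kcal/mol; for a similar step of a class not counted here: add 4.5 kcal/mol to its electronic reaction energy; margin 1.1 kcal/mol. That count is mostly of cycloadditions, though, and a whole class of any kind can lie outside its margin. +3.7 kcal/mol is the median correction of 239 counted steps of this one class; four in five of them lie from +3.4 kcal/mol to +3.9 kcal/mol; the step told here stands inside that range. On a further step of the class the estimate of the reaction energy with zero-point energy is its electronic reaction energy plus 3.7 kcal/mol, give or take 0.3 kcal/mol, that range's farthest reach from its median; the two margins come from how far the corrections scatter; the error of the level itself is in neither. The coarser rule, worked on this step, gives -69.7 kcal/mol where the calculation has -70.6 kcal/mol: 0.9 kcal/mol apart, inside the coarser rule's margin of 1.1 kcal/mol. With the class known, -74.2 kcal/mol plus 3.7 kcal/mol comes to -70.5 kcal/mol, which leaves 0.1 kcal/mol to the computed -70.6 kcal/mol, inside the class's margin of 0.3 kcal/mol; on this step the class's rule is the closer of the two. On the same geometries the more reliable ωB97M-V/def2-TZVP gives this step an electronic reaction energy of -68.0 kcal/mol.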